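`C[N:5]=[N+:7]=[N-:4].Brc1ccc([C:3]#[CH:8])cc1`

Start with the ring in which the bonds change: at the saddle point the reacting atoms N5, N7, N4, C8 and C3 form a ring of five, with the labels of the step as drawn, `C[N:5]=[N+:7]=[N-:4].Brc1ccc([C:3]#[CH:8])cc1>>C[n:5]1[n:7][n:4][cH:8][c:3]1-c1ccc(Br)cc1`. As drawn, from left to right, this step is a 1,3-dipolar cycloaddition of an azide to an alkyne. What do the structures alone settle? Two bonds form, N5-C3 and N4-C8. The methyl group stays on N5 and the bromine-bearing benzene ring stays on C3, and in the product these two atoms are neighbours in the new ring.

The energies remain open, and a number is worth nothing until its origin is known. The saddle point and the minima on both sides were optimised at B3LYP-D3(BJ)/def2-SVP, and each further level here is a single point on those geometries. How high is the saddle point, where does the whole step end, and how far do these answers differ from level to level? Unless something else is named, barriers are counted from the separated molecules and given in electronic energy, in the gas phase, at B3LYP-D3(BJ)/def2-SVP.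

The optimisation's own level comes next, and for the saddle point the calculation finds a 13.3 kcal/mol barrier in electronic energy above the separated molecules at B3LYP-D3(BJ)/def2-SVP in the gas phase. What of the whole step, from the separate molecules to the product? There the computed value is a reaction energy of -73.8 kcal/mol in electronic energy between the separate, relaxed molecules of the two sides at B3LYP-D3(BJ)/def2-SVP in the gas phase.

Is the barrier tied to the level? Take a single point at B3LYP/6-31G(d). The saddle point carries an 18.5 kcal/mol barrier in electronic energy above the separated molecules at B3LYP/6-31G(d)//B3LYP-D3(BJ)/def2-SVP in the gas phase. The whole step comes to a reaction energy of -68.7 kcal/mol in electronic energy between the separate, relaxed molecules of the two sides at B3LYP/6-31G(d)//B3LYP-D3(BJ)/def2-SVP in the gas phase. How large is the shift in the barrier? Going from B3LYP-D3(BJ)/def2-SVP to B3LYP/6-31G(d)//B3LYP-D3(BJ)/def2-SVP, in electronic energy in the gas phase, raises the barrier, counted from the separated molecules, by 5.2 kcal/mol.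

One further level remains to be checked, M06-2X/def2-TZVP. Here the saddle point carries a 21.5 kcal/mol barrier in electronic energy above the separated molecules at M06-2X/def2-TZVP//B3LYP-D3(BJ)/def2-SVP in the gas phase. For the whole step the calculation has a reaction energy of -71.1 kcal/mol in electronic energy between the separate, relaxed molecules of the two sides at M06-2X/def2-TZVP//B3LYP-D3(BJ)/def2-SVP in the gas phase. One question is still open, the size of this shift. Going from B3LYP-D3(BJ)/def2-SVP to M06-2X/def2-TZVP//B3LYP-D3(BJ)/def2-SVP, in electronic energy in the gas phase, raises the barrier, counted from the separated molecules, by 8.2 kcal/mol.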